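The question is how high the barrier of the step `c1ccccc1OCc1nnn(c1)Cc1[c:1]([Cl:2])nc2c(cccc2)c1.c1[c:9](ccc(c1)F)[O-:6]>>[Cl-:2].O(Cc1nnn(c1)Cc1[c:1]([O:6][c:9]2ccc(F)cc2)nc2c(cccc2)c1)c1ccccc1` stands, and how long C1-O6 and Cl2-C1 are at its transition state.

The forecaster could see these structures and the bonds that change, and it could see no number of the calculation. In the substrate C1 carries Cl2 and is bonded to the ring nitrogen; in the 4-fluorophenoxide O6 carries the negative charge and is bonded to C9. C1-O6 forms and Cl2-C1 breaks. What happens here is an attack by an anionic nucleophile at an aromatic carbon that carries a halogen.

The forecaster reasoned that the ring nitrogen could take up negative charge during attack, and that the fused benzene ring would spread it further. It expected one transition state with oxygen and chlorine both partly bonded to C1, because no nitro-type group could stabilise a deep addition intermediate. The forecaster expected the anion to be strongly bound in the gas phase at the triazole hydrogen and the methylene hydrogens. Part of that binding should be given up to reach C1. Disturbing the pyridine ring should cost energy as well. The forecaster concluded that the barrier should exceed that of a bare ion pair falling together.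

The forecaster reasoned that an exothermic step would favour a transition state that was not especially late. It also thought that a weak donor such as phenoxide would need a fairly well developed new bond before chloride could depart. C1-O6 should stay well above a normal single bond, and Cl2-C1 should stretch moderately beyond its aryl value.

OrbMol v2 (a neural network potential) produced both geometries and energies. The scale is gas-phase free energy (Grimme's treatment of low modes, at 298 K and 1 atm), from the partners' complex. For the whole step the calculation yields a reaction energy of -15.5 kcal/mol, between the path's two minima, where the products remain together as one complex. The climb comes out as an 18.7 kcal/mol barrier. The blind guess of 21.0 kcal/mol for the barrier proved 2.3 kcal/mol too high. The start is one located arrangement of the partners, in one conformer, which need not be the lowest.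

Now the bonds. Charges and Wiberg bond orders come from GFN2-xTB. The new bond appears in the calculation as C1-O6 at 1.36 Å in the path's last minimum. The saddle point carries a bond order of 0.48 for C1-O6 at the saddle and a bond order of 1.17 for C9-O6. Its geometry has C1-O6 at 1.79 Å in the transition structure. The forecast of 1.87 Å for C1-O6 proved 0.08 Å too long.

For the bond to chlorine, the optimised structures give Cl2-C1 of length 1.76 Å in the path's first minimum. At the saddle point, the same bond has a bond order of 0.84 for Cl2-C1 in the transition structure and Cl2-C1 at 1.84 Å at the saddle. The forecast of 2.10 Å for Cl2-C1 proved 0.26 Å too long. The potential aims to copy ωB97M-V in def2-TZVPD. A fit to DFT on similar steps lowered the energy of the saddle point by three tenths of a kcal/mol.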